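`c1coc(/[CH:2]=[CH:7]/[CH:5]=[CH:8]\[CH:3]=[CH2:6])n1`

Note to self, structures first. One end of the chain, C2, carries an oxazole ring, attached through the ring carbon that lies between the oxygen and the nitrogen, and C2 has one hydrogen besides. The other end, C6, is a bare methylene end with no substituent. Between them, C7, C5, C8 and C3 each carry one hydrogen and nothing else. The whole reaction as drawn: `c1coc(/[CH:2]=[CH:7]/[CH:5]=[CH:8]\[CH:3]=[CH2:6])n1>>c1coc([C@H:2]2[CH2:6][CH:3]=[CH:8][CH:5]=[CH:7]2)n1`. The step drawn here, read from left to right, is a 6 pi electrocyclic ring closure.

The reactant is an open-chain triene with the oxazole ring on one terminus. Along the chain, C7-C2, C8-C5 and C6-C3 are drawn as the double bonds, and C5-C7 and C3-C8 are the single bonds linking them. The central double bond, C8-C5, is drawn cis, with C7 and C3 on the same side of it. C7-C2 is drawn trans, with the oxazole ring across from C5.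

In the step, C6-C2 forms and joins the two ends of the chain. It is the one new bond, and nothing breaks. C7-C2, C8-C5 and C6-C3 each drop to a single bond. C5-C7 and C3-C8 each rise to a double bond. The oxazole ring is drawn the same on both sides.

New in the product is a six-membered carbocycle holding two conjugated double bonds. C2 is now a ring carbon and a stereocentre, bearing the oxazole ring and one hydrogen. C6 is now a ring methylene.

Barriers from the reactant at its lowest located minimum, in electronic energy, in the gas phase, on geometries optimised at B3LYP-D3(BJ)/def2-SVP.

-0.7 kcal/mol: by so much this step's barrier moves from M06-2X/def2-TZVP, 30.9 kcal/mol, to ωB97M-V/def2-TZVP, 30.2 kcal/mol.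

For that change the class's median is -0.4 kcal/mol over 171 steps computed alike; eight of ten lie between -1.0 kcal/mol and +0.2 kcal/mol; this step lies inside that span.

A small median move, -0.4 kcal/mol: on a next step of this class computed alike allow for 0.6 kcal/mol around the barrier at M06-2X/def2-TZVP with the median added: so near the sum came to the barrier at ωB97M-V/def2-TZVP in eight of ten or more of these steps.

For this step too the sum came within the allowance: 30.5 kcal/mol, 0.3 kcal/mol from its barrier at ωB97M-V/def2-TZVP.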